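I begin with the drawing: `CC(C)(O[C@@:6]([NH2+:8][C@H]1C[C@@H]([C@H](C1)N)OC(=O)c1cc(ccc1)N)(Oc1ccccc1)[O-:11])C.c1ccc[nH:3][c:7]1=[O:1]>>c1ccc(O[C@@:6]([NH:8][C@H]2C[C@@H]([C@@H](N)C2)OC(c2cc(ccc2)N)=O)([OH:11])OC(C)(C)C)cc1.c1ccc[c:7]([n:3]1)[OH:1]`. Which groups touch the reacting atoms? On the left, C6 bears a tert-butoxy group, a phenoxy group, O11 and N8. O11 carries a negative formal charge. N8 carries a positive formal charge, and it holds H8 and a ring carbon. In the pyridone, N3 holds H3, and C7 next to it bears O1 as a carbonyl oxygen. On the right, O11 carries the former H3 and N8 is neutral. O1 carries the former H8, and N3 bears no hydrogen.

What must change? Two bonds form: O11-H3 and H8-O1. Two bonds break: N8-H8 and N3-H3. Each partner gives up one hydrogen and takes one. That is my list, and I commit to it. The drawing shows a proton relay via 2-pyridone that turns a zwitterionic tetrahedral adduct into the neutral form.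

Before any number, I want the forecaster's reasoning. The forecaster reasoned that the separated charges would make the reactant very high in energy. It expected charge neutralisation to make the step strongly downhill. It concluded that such a drive between preorganised partners should need very little activation. The forecaster reasoned that the charge on O11 would make the pull on H3 the most strongly driven event. It expected O11-H3 to be short at the transition state. It also expected H8 to sit mostly on N8, with N8-H8 only moderately stretched.

Now I measure. I take the two bonds that must break: the computation gives an N8-H8 length of 1.05 Å at the reactant end, with N3-H3 measuring 1.05 Å at the reactant end beside it. At the saddle point, the four bonds come out with lengths of 1.19 Å for O11-H3 and 1.29 Å for H8-O1 and 1.22 Å for N8-H8 and 1.29 Å for N3-H3 in the transition state. On the side of O11, the forecast of 1.25 Å for O11-H3 ended up 0.06 Å too long. The guess of 1.12 Å for N8-H8 came out 0.10 Å too short.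

I want a second measure of the same picture. GFN2-xTB gave the bond orders, of Wiberg's kind. The two forming bonds show an O11-H3 bond order of 0.46 in the transition structure and an H8-O1 bond order of 0.36. The two breaking bonds show an N8-H8 bond order of 0.52 and an N3-H3 bond order of 0.41. I also check the oxygen bonds at C6 and C7, and I find a C6-O11 bond order of 1.14 and an O1-C7 bond order of 1.33. For the two new bonds in the products, I get O11-H3 measuring 0.99 Å at the end of the path and H8-O1 measuring 1.00 Å at the product end.

How high is the step? Counting starts at the path's first minimum, with gas-phase electronic energy, unless said otherwise; in that minimum the molecules form a single complex. Behind both energies and geometries stands a neural network potential named OrbMol v2. The climb comes out as a barrier of 5.9 kcal/mol. The blind forecast of 2.0 kcal/mol for the barrier was 3.9 kcal/mol too low. For the balance of the step, I find a reaction energy of -2.7 kcal/mol from one end of the path to the other, with the products still together as one complex. At this level, and from complex to complex, the step is less downhill than the forecaster expected. The barrier is that of a single initial conformer. The potential approximates ωB97M-V/def2-TZVPD. A shift fitted to DFT on related steps lowered the energy of the saddle point by three tenths of a kcal/mol.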